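At the reactant end of the path stand the azimine `C/N=[N+](\C)[N-]C(C)=O` and the alkene `C/C=C/OC`. Drawn with labels on the reacting atoms, the step is `CC(=O)[N-:1]/[N+:6](C)=[N:5]/C.CO/[CH:7]=[CH:8]/C>>CO[C@H:7]1[N:5](C)[N:6](C)[N:1](C(C)=O)[C@@H:8]1C`. As drawn, from left to right, this step is a 1,3-dipolar cycloaddition of an azimine to an alkene. The discussion here concerns a single computed path, through a transition state of exo shape, and it claims nothing beyond that path. Endo and exo go by the alkene's methyl group here, and not by its ether group.

In the azimine, the chain N1, N6, N5 carries the formal charges: N1 is negative and bears the acetyl group, N6 is positive and bears a methyl group, and N5 bears the second methyl group. N5 and N6 are joined by a double bond. In the alkene, C7 bears the methoxy group and C8 bears a methyl group, and C7 and C8 are joined by a double bond. Two bonds form, N5-C7 and N1-C8. N5-N6 drops to a single bond, and C7-C8 drops to a single bond. The drawn product holds a five-membered ring. In that product the methoxy-bearing C7 stands next to N5, the methyl-bearing C8 stands next to N1, and N1, N6 and N5 remain a chain of three nitrogens. The drawn product also has a defined configuration at C7 and at C8.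

To follow the energy and the bond changes along this path, two conventions are needed. Throughout, barriers are counted from the complex of the two partners; unless something else is named they are given in electronic energy, in the gas phase, at B3LYP-D3(BJ)/def2-SVP. Further, the bond orders are of Wiberg's kind, in the IAO basis.

The atoms to watch on the climb are N5 and C7, and N1 and C8. 51% into the stretch of the path in which the bonds change, the electronic energy at B3LYP-D3(BJ)/def2-SVP in the gas phase stands at 20.8 kcal/mol above the complex of the two partners; N5-C7 is 2.13 Å long (bond order 0.35), N1-C8 is 2.11 Å long (0.34).

Where on the path does the transition state lie? The transition state comes at 55% of the stretch of the path in which the bonds change. Judged by how far the bond changes have come, the transition state is central. How high does the energy stand there? The calculation gives a 21.2 kcal/mol barrier in electronic energy above the complex of the two partners at B3LYP-D3(BJ)/def2-SVP in the gas phase. Beside it stands a 25.2 kcal/mol barrier in electronic energy above the complex of the two partners at ωB97M-V/def2-TZVP//B3LYP-D3(BJ)/def2-SVP in the gas phase.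

Do N5-C7 and N1-C8 change together or one after the other? Along the path N1-C8 and N5-C7 change together. N5-C7 is half changed at 61% of the stretch of the path in which the bonds change, and N1-C8 is half changed at 60% of that stretch. The path runs in one stage.

Beyond the saddle point, N5-C7 and N1-C8 are again the bonds to watch. 75% into the stretch of the path in which the bonds change, the electronic energy at B3LYP-D3(BJ)/def2-SVP in the gas phase stands at 11.6 kcal/mol above the complex of the two partners; N5-C7 is 1.80 Å long (bond order 0.73), N1-C8 is 1.84 Å long (0.70). The point at 75% of that stretch is not the path's end: its energy stands 38.6 kcal/mol above the minimum at the product end of the path. The step as a whole comes out with a reaction energy of -27.0 kcal/mol in electronic energy between the minima at the two ends of the path at B3LYP-D3(BJ)/def2-SVP in the gas phase.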